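`CC[C:4]#[N+:7][N-:9]C.CO[C:1](C)=[CH2:3]`

Five atoms make up the ring in which the bonds change: C4, N7 and N9 in one partner, C1 and C3 in the other. The reaction as drawn is `CC[C:4]#[N+:7][N-:9]C.CO[C:1](C)=[CH2:3]>>CC[C:4]1=[N:7][N:9](C)[C@:1](C)(OC)[CH2:3]1`.

As drawn, from left to right, this step is a 1,3-dipolar cycloaddition of a nitrile imine to an alkene.

On the left, C4 carries the ethyl group and is drawn triple-bonded to N7, which bears the positive charge. N9 bears the negative charge and a methyl group. In the second partner, C1 carries a methyl group and a methoxy group and is drawn double-bonded to the methylene end, C3. Two bonds form, and each joins one partner to the other: C4-C3 and N9-C1. C3-C1 drops to a single bond. C4-N7 is drawn as a double bond in the product ring. There, C4 still carries the ethyl group and N9 the methyl group, and C1 holds its methyl and methoxy groups and is drawn with a defined configuration.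

Three things stay open: how the atoms of the ring stand along the path, where the transition state lies, and how high it stands. Two conventions apply to all that comes below. Unless something else is named, barriers are counted from the complex of the two partners and given in electronic energy, in the gas phase, at B3LYP-D3(BJ)/def2-SVP. Bond orders are Wiberg bond orders in the IAO basis and charges are IAO charges.

How far apart are C4 and C3, and N9 and C1, at the start of the stretch? The point at 1% of the stretch of the path in which the bonds change has an electronic energy at B3LYP-D3(BJ)/def2-SVP in the gas phase of 7.0 kcal/mol above the complex of the two partners, with 2.69 Å for C4-C3 (bond order 0.05), 2.74 Å for N9-C1 (0.05).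

Where does the transition state lie? The transition state comes at 29% of the stretch of the path in which the bonds change.

Is that transition state early or late? Early or late is judged here by the bond orders: on average the two forming bonds have come 22% of their way at the transition state (early under 40%, late over 60%), which makes it early; the place on the way, in per cent of the stretch, is a second measure.

How high does the transition state stand? The calculation gives an 11.1 kcal/mol barrier in electronic energy above the complex of the two partners at B3LYP-D3(BJ)/def2-SVP in the gas phase. Beside it stands a 13.1 kcal/mol barrier in electronic energy above the complex of the two partners at ωB97M-V/def2-TZVP//B3LYP-D3(BJ)/def2-SVP in the gas phase.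

Along the path the bonds change in one stage. The atoms to look at next are again the pairs C4 and C3, and N9 and C1.

How do these two pairs stand at the middle of the stretch? The point at 50% of the stretch of the path in which the bonds change has an electronic energy at B3LYP-D3(BJ)/def2-SVP in the gas phase of 4.4 kcal/mol above the complex of the two partners, with 2.04 Å for C4-C3 (bond order 0.60), 2.25 Å for N9-C1 (0.40). The path goes on beyond the point at 50% of that stretch: the energy there is still 62.6 kcal/mol above the minimum at the product end of the path. The step as computed has a reaction energy that comes to -58.2 kcal/mol in electronic energy between the minima at the two ends of the path at B3LYP-D3(BJ)/def2-SVP in the gas phase.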